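In `COC(=O)[C:2](C)=[N+:9]=[N-:1]` the diazo carbon C2 carries a methyl group and an ester group, and N9 stands between C2 and the terminal N1. In the alkyne `C[C:7]#[C:8]c1ccco1`, C7 carries a methyl group and C8 carries a furan ring. The step as drawn is `COC(=O)[C:2](C)=[N+:9]=[N-:1].C[C:7]#[C:8]c1ccco1>>COC(=O)[C@@:2]1(C)[N:9]=[N:1][C:7](C)=[C:8]1c1ccco1`.

The step drawn here, read from left to right, is a 1,3-dipolar cycloaddition of a diazo compound to an alkyne.

In this step C2-C8 forms and N1-C7 forms, while C2-N9 drops to a single bond and C7-C8 drops from a triple to a double bond. The ring of the product holds five atoms: C2, N9, N1, C7 and C8.

The forecaster reasoned that the ester group on C2 would make the diazo compound a somewhat electrophilic dipole. It expected the furan ring on C8 to act as a donor and raise the occupied levels of the alkyne, and that pairing should give a matched frontier-orbital interaction. The forecaster expected the substituents on the alkyne and on the diazo carbon to raise the barrier. The forecaster judged that the s-trans form of the ester should ease the approach of the alkyne. The forecaster reasoned that trading two pi bonds for two sigma bonds should release a great deal of energy. It thought the triple bond would add to this driving force. A nonaromatic product with a quaternary carbon and a nitrogen-nitrogen double bond in a small ring should give some of that energy back.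

Energies now enter, and this is the setting, unless another is named: electronic energy, ωB97M-V/def2-TZVP//B3LYP-D3(BJ)/def2-SVP, the gas phase, with a barrier measured from the separated molecules. The saddle point has a barrier that comes to 18.5 kcal/mol above the separated molecules, in electronic energy at ωB97M-V/def2-TZVP//B3LYP-D3(BJ)/def2-SVP in the gas phase. The blind forecast of 18.0 kcal/mol for the barrier in electronic energy above the separated molecules at ωB97M-V/def2-TZVP//B3LYP-D3(BJ)/def2-SVP in the gas phase was 0.5 kcal/mol too low, which counts as a hit.

The starting point of the count can change while the saddle point stays the same. The second count gives a barrier that comes to 25.1 kcal/mol above the complex of the two partners, in electronic energy at ωB97M-V/def2-TZVP//B3LYP-D3(BJ)/def2-SVP in the gas phase. Counted from the complex of the two partners the barrier in electronic energy at B3LYP-D3(BJ)/def2-SVP in the gas phase is 9.6 kcal/mol higher than counted from the separated molecules. Keep basis-set superposition in mind: with a double-zeta basis, partners that sit close use each other's basis functions, so the complex and the saddle point both come out a few kcal/mol too low relative to the separated molecules.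

The next question concerns the method applied to fixed structures. In the calculation, keeping the structures of the saddle point and of the minima on both sides as B3LYP-D3(BJ)/def2-SVP gave them, the barrier in electronic energy above the separated molecules in the gas phase is 14.6 kcal/mol at B3LYP-D3(BJ)/def2-SVP, 17.5 kcal/mol at M06-2X/6-31G(d), 21.6 kcal/mol at M06-2X/def2-TZVP, 14.3 kcal/mol at PBE0-D3(BJ)/def2-SVP and 18.5 kcal/mol at ωB97M-V/def2-TZVP. Three of these values can each be set against the first. Set against B3LYP-D3(BJ)/def2-SVP, M06-2X/6-31G(d)//B3LYP-D3(BJ)/def2-SVP raises the barrier, counted from the separated molecules, by 2.9 kcal/mol; both barriers are in electronic energy in the gas phase. The second comparison is this: set against B3LYP-D3(BJ)/def2-SVP, M06-2X/def2-TZVP//B3LYP-D3(BJ)/def2-SVP raises the barrier, counted from the separated molecules, by 7.0 kcal/mol; both barriers are in electronic energy in the gas phase. In the third, set against B3LYP-D3(BJ)/def2-SVP, PBE0-D3(BJ)/def2-SVP//B3LYP-D3(BJ)/def2-SVP moves the barrier, counted from the separated molecules, by 0.3 kcal/mol: the two values count as about the same; both barriers are in electronic energy in the gas phase.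

The path ends at `COC(=O)[C@@]1(C)N=NC(C)=C1c1ccco1`. The step has a reaction energy that comes to -52.5 kcal/mol between the separate, relaxed molecules of the two sides, in electronic energy at ωB97M-V/def2-TZVP//B3LYP-D3(BJ)/def2-SVP in the gas phase. The blind forecast of -40.0 kcal/mol for the reaction energy in electronic energy between the separate, relaxed molecules of the two sides at ωB97M-V/def2-TZVP//B3LYP-D3(BJ)/def2-SVP in the gas phase was 12.5 kcal/mol too high. The path has a reaction energy that comes to -45.4 kcal/mol between the minima at the two ends of the path, in electronic energy at ωB97M-V/def2-TZVP//B3LYP-D3(BJ)/def2-SVP in the gas phase. It also has a reaction energy that comes to -39.8 kcal/mol between the minima at the two ends of the path, in electronic energy at B3LYP-D3(BJ)/def2-SVP in the gas phase.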